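In the reaction as drawn, `C[N+:1](=[CH2:6])[CH-:9]/[CH:4]=[CH:8]/C>>C[N:1]1[CH2:6][C@@H:8](C)[CH:4]=[CH:9]1`, a methyl group sits on N1 and a second methyl group on C8; C6 is a methylene end, and C9 and C4 each carry one hydrogen. As drawn, from left to right, this step is a 1,5-electrocyclisation of a C-vinyl azomethine ylide. The reactant is an open chain with separated formal charges: N1 is positive and joined to C6 by a double bond, C9 is negative and joined to C4 by a single bond, and C4-C8 is a double bond. The product `C[C@H:8]1[CH:4]=[CH:9][N:1](C)[CH2:6]1` is neutral, with a five-membered ring of N1, C6, C8, C4 and C9. The new bond is C6-C8, which closes that ring; no bond between two atoms is lost. N1-C6 drops to a single bond, C4-C8 drops to a single bond, and C9-C4 rises to a double bond. In the product, C8 carries C6, C4, its methyl group and one hydrogen, and is a stereocentre. One set of geometries, optimised at B3LYP-D3(BJ)/def2-SVP, serves both levels; the comparison is of electronic energies in the gas phase; by reaction energy is meant the difference between the reactant and the product, each at its lowest located minimum. At M06-2X/def2-TZVP this step's reaction energy is -40.1 kcal/mol; at ωB97M-V/def2-TZVP it is -44.4 kcal/mol; that is a shift of -4.3 kcal/mol. Over 169 counted steps of this class, the median shift is -3.5 kcal/mol, with eight of ten between -4.4 kcal/mol and -2.1 kcal/mol; this step is among those counted and lies inside that span. For a further step in this class, the class's rule gives that step's reaction energy at ωB97M-V/def2-TZVP as the one at M06-2X/def2-TZVP less 3.5 kcal/mol, allowing 1.4 kcal/mol, as far as that span reaches from the median; that margin is on the change of level alone. Worked on this step, -40.1 kcal/mol less 3.5 kcal/mol makes -43.6 kcal/mol; at ωB97M-V/def2-TZVP the calculation gives -44.4 kcal/mol, a gap of 0.8 kcal/mol, inside the margin; taken over unchanged, the value at M06-2X/def2-TZVP would lie 4.3 kcal/mol from the one at ωB97M-V/def2-TZVP.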